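Which bonds have to be made and which broken in `COC(=O)C[C:4]#[N+:7][S-:3].CNC(=O)[CH:5]=[CH2:6]>>CNC(=O)[C@H:5]1[S:3][N:7]=[C:4](CC(=O)OC)[CH2:6]1`? Two bonds form, C4-C6 and S3-C5. Nothing breaks outright. C4-N7 is a triple bond on the left and a double bond on the right, and C6-C5 drops to a single bond.

Now look at the atoms that carry these changes. You see a chain of three atoms at the end of the left-hand molecule: C4, N7 and S3. N7 bears a formal plus charge and S3 a formal minus charge. C4 carries a methylene group, and that methylene carries the methyl ester group. The other reactant is an alkene with a methylamide group on C5, and C6 is its methylene end.

Each end of the chain can meet either end of the alkene. Which pairing does the product show? S3 is bonded to C5, the carbon with the amide group, and C4 is bonded to C6. Walk round the product: C5, S3, N7, C4, C6 and back to C5. That ring holds five atoms: one sulfur, one nitrogen and three carbons. The formal charges on N7 and S3 are gone in the drawn product. C5 keeps its hydrogen and C6 keeps both of its hydrogens, so no hydrogen moves from one atom to another. The ester group and the amide group stay as they are on both sides of the arrow, and C5 is drawn as a stereocentre in the product.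

How high is the saddle point that joins these structures?

Each number in a solvent rests on single points at the gas-phase geometries, in electronic energy at B3LYP-D3(BJ)/def2-SVP, and is set against the gas phase; the barrier is counted from the complex of the two partners; up to 0.5 kcal/mol counts as about the same. For this ring closure the calculation finds a barrier of 15.2 kcal/mol in the gas phase. With the conductor-like model, acetonitrile lowers the barrier by 0.7 kcal/mol; toluene lowers it by 0.3 kcal/mol: the second counts as about the same as in the gas phase. With SMD, acetonitrile lowers the barrier by 0.6 kcal/mol; toluene leaves it unchanged to the tenth of a kcal/mol: the second counts as about the same as in the gas phase. Which of the two continuum models is used, the conductor-like one or SMD, moves the barrier by no more than 0.5 kcal/mol for either solvent. Charges are IAO charges. The labelled atoms are, as drawn, C4, N7 and S3 of the chain and C5 and C6 of the alkene: C4-C6 and S3-C5 form, C4-N7 goes from a triple to a double bond, and C6-C5 drops to a single bond. At the transition state the labelled atoms bear about as much charge, signs aside, as at the reactant end of the path. In every 100 steps computed alike whose labelled atoms bear about as much charge, signs aside, at the transition state, acetonitrile in the conductor-like model lowers the barrier in 48, raises it in 17 and leaves it about the same in 35: this step belongs to the 48 with the lower barrier; in SMD acetonitrile lowers this step's barrier.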